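Start with what the forecaster could see, and what stayed hidden. It saw two drawn molecules, `[CH2:5]=[O:3]` and `C#[C:9][O:6]C(C)(C)C`, the product `C#[C:9][O:3][CH2:5][O:6]C(C)(C)C`, and the list of bonds that change. It saw no energy, no length and no bond order. To fix the names, partner A is `[CH2:5]=[O:3]`, which bears O3 and C5, and partner B is `C#[C:9][O:6]C(C)(C)C`, which bears O6 and C9.

What do the drawings alone tell you? C5-O6 forms, O3-C9 forms, and O6-C9 breaks. The carbon-oxygen double bond of partner A is drawn single in the product. The tert-butoxy oxygen ends on the methylene carbon, and the alkyne carbon carries a new oxygen. The reacting atoms O3, C5, O6 and C9 close a ring of four atoms at the transition state.

How did the forecaster get from there to a barrier? The forecaster reasoned that O6 could attack C5 as a nucleophile, and that O3 could then use some positive polarisation at C9. It thought that the tert-butyl group would steady a partial positive charge on O6. Against this, the forecaster argued that a four-centre arrangement would give poor orbital overlap. It also judged that O6-C9 should be a strong bond to break, shortened by conjugation with the triple bond. From these points it expected a high climb out of the complex.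

And the look of the saddle point? The forecaster pictured the step as the exchange of one carbon-oxygen bond for another at C9, and it expected a roughly synchronous, central transition state. It expected the forming O3-C9 contact to be long and the breaking O6-C9 bond to be clearly stretched.

Now turn to the geometry. At the new bond to the alkyne carbon, the optimised structure has O3-C9 measuring 1.69 Å at the transition state. The forecast of 2.05 Å for O3-C9 came out 0.36 Å too long. What about the bond that has to go? The calculation finds O6-C9 measuring 1.29 Å at the reactant end of the path and O6-C9 measuring 1.46 Å at the transition state. For that breaking bond, the forecast of 1.85 Å for O6-C9 came out 0.39 Å too long. The remaining new bond appears as C5-O6 measuring 1.64 Å.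

How far have the bonds come? A word on definitions: bond orders are Wiberg bond orders in the IAO basis and charges are IAO charges, at B3LYP-D3(BJ)/def2-SVP. Bond by bond, C5-O6 has covered 58% of the way to its product bond order at the transition state, O3-C9 has covered 45% of the way to its product bond order, and O6-C9 has covered 30% of the way to its product bond order. With C5-O6 forming ahead of the breaking of O6-C9, the step is less synchronous than the forecaster expected. On average the three forming and breaking bonds stand at 45% of their change in bond order. On the position of the saddle point, the blind forecast that the transition state would be central holds: this is a central transition state.

How high is the climb? You need the convention before any energy: the level is ωB97M-V/def2-TZVP//B3LYP-D3(BJ)/def2-SVP in the gas phase and the energies are given in electronic energy, unless something else is named; a barrier is counted from the complex of the two partners. Bending the two molecules has its price, and the electronic distortion energy of partner B at B3LYP-D3(BJ)/def2-SVP in the gas phase, 31.5 kcal/mol, is larger than that of partner A, 16.0 kcal/mol. Between the bent molecules there is an electronic interaction energy of 5.3 kcal/mol between the two distorted partners at the transition state at B3LYP-D3(BJ)/def2-SVP in the gas phase. The ends of the path are linked by a reaction energy in electronic energy between the minima at the two ends of the path at ωB97M-V/def2-TZVP//B3LYP-D3(BJ)/def2-SVP in the gas phase that comes to -9.0 kcal/mol. The step itself has a barrier of 59.4 kcal/mol in electronic energy above the complex of the two partners at ωB97M-V/def2-TZVP//B3LYP-D3(BJ)/def2-SVP in the gas phase. As to this height, the blind forecast of 38.0 kcal/mol for the barrier in electronic energy above the complex of the two partners at ωB97M-V/def2-TZVP//B3LYP-D3(BJ)/def2-SVP in the gas phase came out 21.4 kcal/mol too low.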